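How high is the barrier of the step drawn below, and how close do its two reacting carbons stand at the saddle point? The step reads `C([CH:8]=[CH2:7])Oc1[c:4]c([N+]([O-])=O)ccc1-c1nc(-c2ccccc2)c(-c2ccc(cc2)C(=O)c2ccc(F)cc2)[nH]1>>c1(-c2ccc(C(c3ccc(F)cc3)=O)cc2)c(-c2ccccc2)nc(-c2ccc([c:4]3c2OC[C@@H:8]3[CH2:7])[N+]([O-])=O)[nH]1`.

Read left to right, the step is a five-membered ring closure by an aryl radical onto an allyl group.

In the reactant, C4 is the radical centre of the benzene ring. One of its ring neighbours bears the nitro group and the other bears the allyl ether oxygen. The next ring carbon beyond that oxygen carries the imidazole. In the allyl group, C8 is the inner alkene carbon, joined to the methylene next to oxygen, and C7 is the terminal carbon. One bond forms, C8-C4, and C7-C8 becomes single. The new ring contains C4, C8, the methylene carbon, the oxygen and the ring carbon bearing that oxygen. In the product as drawn, C8 is a stereocentre and C7 carries the radical.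

How far apart are C8 and C4 at the saddle? That structure has C8-C4 at 2.39 Å in the transition state, and the new bond appears with C8-C4 of length 1.52 Å at the product end of the path. What of the alkene bond? Three structures describe it: a C7-C8 distance of 1.32 Å in the path's first minimum, a C7-C8 distance of 1.34 Å in the transition structure and a C7-C8 distance of 1.49 Å in the path's last minimum.

This case holds one substrate, and the share of the nitro group in the energies remains open. For those energies, gas-phase free energy (Grimme's treatment of low modes, 1 atm and 298 K) is meant, counted from the reactant-side minimum.

A neural network potential named OrbMol v2 yielded both geometries and energies.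

How high is the climb? The computation shows a barrier that comes to 1.9 kcal/mol. And what is the energy balance of the whole step? For this closure, the calculation finds a -34.3 kcal/mol reaction energy from start to end of the path. The path began from one initial conformer. The potential approximates ωB97M-V in def2-TZVPD.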